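How high is the barrier to carrying one ring system of this molecule past the other? The structure in question is `c1c2c(c([cH:10][c:6]([c:8]2[cH:2]cc1)-[n:4]1[c:3]([S:5]CC(Nc2c(Cl)cc(C)cc2)=O)nn[c:1]1[CH3:7])C)C`. Its core is a triazole ring, and the ring atom N4 is bonded to C6 of a naphthalene, which carries methyl groups on the two carbons that follow C10 around the ring. Behind structures and energies stands a neural network potential named OrbMol v2. From S5, a chain runs through a methylene group and an amide to a benzene ring bearing chlorine and a methyl group. No bond forms or breaks: this is a biaryl-type turn through the plane. The ring atoms C1 and C3 flank N4 on the triazole, while C8 and C10 flank C6 on the naphthalene. Of the four atoms beside the axis, C1 bears a methyl group, C3 bears a sulfur substituent, C10 bears a hydrogen and C8 belongs to a fused ring. The hydrogen H7 belongs to the methyl group on C1, H10 sits on C10, and H2 sits on the ring carbon bonded to C8. Going through the plane brings C3 past C10 and C1 past C8. A second flat form, C3 beside C8, was left out. The drawing leaves several matters open. How far does the triazole turn against the naphthalene? Which atoms come nearest to each other on each edge as the rings pass? Does the bond N4-C6 stretch, and does the angle at N4 open? Does the final form lie above the start or below it? The shape is read first, at three points along the path. The twist about N4-C6 is about 85° at the outset, 9° at the top and about 80° at the finish. The dihedral angle C3-N4-C6-C8 is 168° at the top. At the outset N4-C6 is 1.43 Å, at the top 1.45 Å, at the finish 1.43 Å. The angle C1-N4-C6 is 128° at the outset, 134° at the top and 128° at the finish. Two contacts mark the passage. Where C3 passes C10, the nearest approach is S5···H10 at 2.19 Å. On the edge where C1 faces C8, the closest contact at the top is H7···H2 at 1.88 Å. Gas-phase electronic energy is meant, counted from the starting minimum. The motion requires a 32.9 kcal/mol barrier. A single starting conformer stands behind the barrier. Counted from the start, the final form is 2.5 kcal/mol higher. The same top gives 30.4 kcal/mol for the reverse step. The potential mimics ωB97M-V/def2-TZVPD.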